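Which bonds have to be made and broken is read from the named atoms of `[H]/[N:4]=[CH:3]/[CH:6](C)[CH2:9][CH:5](O)O>>O[C:5](O)=[CH2:9].C/[CH:6]=[CH:3]\[NH2:4]`. Steps of two public data sets, computed anew, with the same pattern of forming, breaking and order-changing bonds between the same elements make up its class. The one bond to be made is N4-H5, and the two to be broken are H5-C5 and C6-C9. The reactant is a single open chain with an imine at one end and a geminal diol at the other. N4 carries one hydrogen and is double-bonded to C3, which bears one hydrogen and is joined to C6. C6 bears the methyl group and one hydrogen, and it links C3 to the methylene carbon C9. C9 is joined to C5, which carries two hydroxyl groups and H5. The chain from N4 to C5 holds five heavy atoms in a row, and H5 stands on the carbon at the other end of that chain from N4. H5 passes from C5 to N4: H5-C5 breaks and N4-H5 forms. C6-C9 breaks, and the one molecule separates into two. N4-C3 drops to a single bond, C3-C6 rises to a double bond, and C5-C9 rises to a double bond. At the saddle point the reacting atoms N4, C3, C6, C9, C5 and H5 form a ring of six atoms. The methyl group on C6 and the two hydroxyl groups on C5 take part in none of these changes. One product, `[CH2:9]=[C:5](O)O`, is an alkene with both hydroxyl groups on C5 and a methylene end at C9. The other, `C/[CH:6]=[CH:3]\[NH2:4]`, is an enamine: C6 and C3 each bear one hydrogen, C6 keeps the methyl group, and N4 bears the former H5 beside its first hydrogen as an amino group. Counted from the minimum at the reactant end of the path: electronic energies, gas phase, geometries from B3LYP-D3(BJ)/def2-SVP throughout. This step's barrier is 64.1 kcal/mol at M06-2X/def2-TZVP and 65.7 kcal/mol at ωB97M-V/def2-TZVP: it moves by +1.6 kcal/mol. Over 41 steps of the class, computed alike, that change has a median of +1.7 kcal/mol; its middle eight tenths run from +0.6 kcal/mol to +2.3 kcal/mol: this step lies inside that span. Add the class's median to a barrier at M06-2X/def2-TZVP: in eight of ten or more of these steps the sum lay within 1.1 kcal/mol of the barrier at ωB97M-V/def2-TZVP; on a next step of the class allow for as much. This step's own sum, 65.8 kcal/mol, misses its barrier at ωB97M-V/def2-TZVP by 0.1 kcal/mol: within the allowance; with nothing added the two barriers lie 1.6 kcal/mol apart; this step is one of the 41 steps counted.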